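Student: In this drawing, does the charge on the vinyl carbon bonded to the imine carbon change most on the way to the transition state?

Tutor: The reaction as drawn is `C[OH:7].[H]/N=[C:4](\C)[CH:2]=C>>[H]/N=[C:4](\C)[O:7]C.C=[CH2:2]`. Methanol meets an imine whose carbon bears a methyl group and a vinyl group; the products are a methyl imidate and ethene. H7-C2 and O7-C4 form, O7-H7 and C4-C2 break, and the four reacting atoms close a ring of four atoms at the transition state.

As for names, partner A is `C[OH:7]`, which bears H7 and O7, and partner B is `[H]/N=[C:4](\C)[CH:2]=C`, which bears C2 and C4. For the two outer places of the path, where the path begins and where it ends, the molecules lie side by side in one complex.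

Atom by atom, the IAO charge, at B3LYP-D3(BJ)/def2-SVP, in e at the reactant end of the path, then at the transition state, then at the product end: H7 0.34, 0.29, 0.14; O7 -0.54, -0.43, -0.34; C4 0.18, 0.33, 0.36; C2 -0.14, -0.32, -0.28.

C2 is the vinyl carbon you asked about, the one that accepts the hydroxyl hydrogen H7, and on the way to the transition state C2 has become more negative by 0.18 e: the largest such shift among the named atoms. C4 is its neighbour, the imine carbon, doubly bonded to nitrogen and carrying the methyl group, and on the way to the transition state C4 has become more positive by 0.15 e: the largest such shift among the named atoms.

Bond by bond, the Wiberg order (IAO basis, at B3LYP-D3(BJ)/def2-SVP) at the reactant end of the path, the transition state, the product end: H7-C2 0.01, 0.39, 0.95; O7-C4 0.00, 0.53, 1.07; O7-H7 0.85, 0.40, 0.00; C4-C2 1.05, 0.46, 0.00.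

C4-C2 is the single bond that ties the vinyl group to the imine carbon, and H7-C2 is the new bond of ethene to hydrogen; of the bonds that form or break, C4-C2, which breaks, has come furthest at the transition state, 56% of its change in bond order, and H7-C2, which forms, least, 40%. The vinyl group has to part from the imine carbon while the hydroxyl group of methanol opens, and to reach its shape at the transition state partner B needs 61.1 kcal/mol of electronic energy and partner A 25.2 kcal/mol at B3LYP-D3(BJ)/def2-SVP in the gas phase: the larger part of the distortion is partner B's. Across the ring of H7, O7, C4 and C2 the calculation finds an electronic interaction energy of -13.9 kcal/mol between the two distorted partners at the transition state at B3LYP-D3(BJ)/def2-SVP in the gas phase. Reactant end of the path, transition state, product end: in that order, the sum of the Wiberg orders of the changing bonds that end at one atom: C2 (H7-C2 and C4-C2): 1.06, 0.85, 0.95, the transition state's the lowest of the three; C4 (O7-C4 and C4-C2): 1.05, 0.99, 1.07, all three within 0.10 of each other. For this exchange of the vinyl group for the methoxy group at C4 the computed result is a barrier in electronic energy above the separated molecules at ωB97M-V/def2-TZVP//B3LYP-D3(BJ)/def2-SVP in the gas phase that comes to 80.7 kcal/mol.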